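`C[C@:7]1(c2ccc([N+](=O)[O-])cc2)[CH:2]=[CH:6][CH2:4][S:9]1(=O)=O`

Notes to self on this ring opening. The reactant has a ring of five atoms: C7, C2, C6, C4 and S9. C7 carries a methyl group and a phenyl ring with a nitro group at its para position, and it is bonded to S9 and C2. C4 is the methylene on the other side of S9. C2 and C6 carry one hydrogen each and share the ring double bond. S9 holds two oxygens.

The step as drawn: `C[C@:7]1(c2ccc([N+](=O)[O-])cc2)[CH:2]=[CH:6][CH2:4][S:9]1(=O)=O>>C/[C:7](c1ccc([N+](=O)[O-])cc1)=[CH:2]\[CH:6]=[CH2:4].O=[S:9]=O`.

The step drawn here, read from left to right, is a cheletropic loss of sulfur dioxide from a 3-sulfolene to a diene.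

Reading the two sides, C7-S9 and C4-S9 break, and the sulfur leaves with both its oxygens. C7-C2 rises to a double bond, C6-C4 rises to a double bond, and C2-C6 drops to a single bond.

The saddle point and the minima on both sides were optimised at B3LYP-D3(BJ)/def2-SVP, in the gas phase. Every other level here is a single point on those geometries. How high is the barrier at the level of the geometry? What do the other levels give for this same saddle point? And what energy lies between the two sides?

Barriers are counted from the reactant at its lowest located minimum; unless something else is named they are given in electronic energy, in the gas phase, at B3LYP-D3(BJ)/def2-SVP.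

For this saddle point the calculation gives a barrier of 18.1 kcal/mol in electronic energy above the reactant at its lowest located minimum at B3LYP-D3(BJ)/def2-SVP in the gas phase. Next on those geometries comes a barrier of 17.1 kcal/mol in electronic energy above the reactant at its lowest located minimum at B3LYP/def2-SVP//B3LYP-D3(BJ)/def2-SVP in the gas phase. A change of basis set brings a barrier of 20.3 kcal/mol in electronic energy above the reactant at its lowest located minimum at B3LYP-D3(BJ)/6-31G(d)//B3LYP-D3(BJ)/def2-SVP in the gas phase. Another functional on the original basis set delivers a barrier of 25.8 kcal/mol in electronic energy above the reactant at its lowest located minimum at PBE0-D3(BJ)/def2-SVP//B3LYP-D3(BJ)/def2-SVP in the gas phase. Two levels bring a new functional and a new basis set at once. The first of them yields a barrier of 28.0 kcal/mol in electronic energy above the reactant at its lowest located minimum at ωB97X-D/6-311+G(d,p)//B3LYP-D3(BJ)/def2-SVP in the gas phase. The second yields a barrier of 32.6 kcal/mol in electronic energy above the reactant at its lowest located minimum at ωB97M-V/def2-TZVP//B3LYP-D3(BJ)/def2-SVP in the gas phase.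

Now the two sides of the step: the reactant on one, the diene and sulfur dioxide on the other. Starting again from the level of the geometry, the computed value is a reaction energy in electronic energy between the separate, relaxed molecules of the two sides at B3LYP-D3(BJ)/def2-SVP in the gas phase that comes to 5.2 kcal/mol. Next stands a reaction energy in electronic energy between the separate, relaxed molecules of the two sides at B3LYP/def2-SVP//B3LYP-D3(BJ)/def2-SVP in the gas phase that comes to -5.6 kcal/mol. The change of basis set brings a reaction energy in electronic energy between the separate, relaxed molecules of the two sides at B3LYP-D3(BJ)/6-31G(d)//B3LYP-D3(BJ)/def2-SVP in the gas phase that comes to 7.0 kcal/mol. Another functional on the original basis set delivers a reaction energy in electronic energy between the separate, relaxed molecules of the two sides at PBE0-D3(BJ)/def2-SVP//B3LYP-D3(BJ)/def2-SVP in the gas phase that comes to 15.9 kcal/mol. The first of the two remaining levels yields a reaction energy in electronic energy between the separate, relaxed molecules of the two sides at ωB97X-D/6-311+G(d,p)//B3LYP-D3(BJ)/def2-SVP in the gas phase that comes to 8.5 kcal/mol. The second yields a reaction energy in electronic energy between the separate, relaxed molecules of the two sides at ωB97M-V/def2-TZVP//B3LYP-D3(BJ)/def2-SVP in the gas phase that comes to 13.6 kcal/mol.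

Back to the barrier: what separates each level from the level of the geometry? Taking them in the same sequence, set against B3LYP-D3(BJ)/def2-SVP, B3LYP/def2-SVP//B3LYP-D3(BJ)/def2-SVP moves the barrier, counted from the reactant at its lowest located minimum, by 1.0 kcal/mol, which counts as about the same, both in electronic energy in the gas phase. For the change of basis set, set against B3LYP-D3(BJ)/def2-SVP, B3LYP-D3(BJ)/6-31G(d)//B3LYP-D3(BJ)/def2-SVP raises the barrier, counted from the reactant at its lowest located minimum, by 2.2 kcal/mol, both in electronic energy in the gas phase. For the other functional, set against B3LYP-D3(BJ)/def2-SVP, PBE0-D3(BJ)/def2-SVP//B3LYP-D3(BJ)/def2-SVP raises the barrier, counted from the reactant at its lowest located minimum, by 7.7 kcal/mol, both in electronic energy in the gas phase. For the first of the two remaining levels, set against B3LYP-D3(BJ)/def2-SVP, ωB97X-D/6-311+G(d,p)//B3LYP-D3(BJ)/def2-SVP raises the barrier, counted from the reactant at its lowest located minimum, by 10.0 kcal/mol, both in electronic energy in the gas phase. And for the second, set against B3LYP-D3(BJ)/def2-SVP, ωB97M-V/def2-TZVP//B3LYP-D3(BJ)/def2-SVP raises the barrier, counted from the reactant at its lowest located minimum, by 14.5 kcal/mol, both in electronic energy in the gas phase.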